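The bonds to be made and broken carry the labels of `C[S@+:7]([CH2:2][CH:4]=[CH2:3])[CH-:1]c1cccc(F)c1>>C[S:7][C@@H:1](c1cccc(F)c1)[CH2:3][CH:4]=[CH2:2]`: C3-C1 forms and C2-S7 breaks. The step drawn here, read from left to right, is a [2,3]-sigmatropic rearrangement of an allylic sulfonium or ammonium ylide.

The reactant is a sulfonium ylide, with a formal positive charge on S7 and a formal negative charge on C1, and these two charged atoms are directly bonded. S7 carries three different carbon groups: a methyl group, C1, and an allyl group attached through its methylene carbon C2. It is drawn with a defined configuration. The allyl chain runs from C2 to the methine carbon C4 and ends at C3, a terminal methylene carbon joined to C4 by the double bond. C1 bears one hydrogen and a phenyl ring with fluorine meta to the point of attachment. The atoms C1, S7, C2, C4 and C3 form a chain of five, and the new bond joins its two ends. Across the allyl unit, C4-C2 rises to a double bond and C3-C4 drops to a single bond. The methyl group and the fluorinated ring stand outside the bonds that change, and no ring forms or opens in the drawn structures. The product, `[CH2:2]=[CH:4][CH2:3][C@@H:1]([S:7]C)c1cccc(F)c1`, is a neutral thioether. Its C1 is a newly drawn stereocentre bearing hydrogen, the fluorinated ring, S7 and C3, while C2 is now the terminal methylene carbon of the double bond, and S7 is left with two carbon groups, the methyl group and C1.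

Gas phase, electronic energies, barriers from the reactant at its lowest located minimum; the geometries come from B3LYP-D3(BJ)/def2-SVP. +0.4 kcal/mol: by so much this step's barrier moves from M06-2X/def2-TZVP, 7.3 kcal/mol, to ωB97M-V/def2-TZVP, 7.7 kcal/mol. The class's own record, 31 steps computed alike: a median move of +1.0 kcal/mol, eight of ten from +0.5 kcal/mol to +1.5 kcal/mol: this step lies under the lower end of that span. In eight of ten or more of these steps the class's median, added to the barrier at M06-2X/def2-TZVP, gave the barrier at ωB97M-V/def2-TZVP to within 0.5 kcal/mol: on a next step of the class computed alike allow for that much. For this step the sum is 8.3 kcal/mol and the barrier at ωB97M-V/def2-TZVP 7.7 kcal/mol: 0.6 kcal/mol apart, outside the allowance; with nothing added the two barriers lie 0.4 kcal/mol apart; this step is itself among the 31 steps counted.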